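`CC(C)O/[CH:5]=[CH:4]\[CH2:7][O:8][C:2]#[N:1]>>CC(C)O[C@@H:5]([CH:4]=[CH2:7])[N:1]=[C:2]=[O:8]`

`C1CCC(/[CH:5]=[CH:4]\[CH2:7][O:8][C:2]#[N:1])C1>>C1CCC([C@@H:5]([N:1]=[C:2]=[O:8])[CH:4]=[CH2:7])C1`

One class holds both reactions shown: taken from left to right as drawn, either one is a [3,3]-sigmatropic rearrangement of an allylic cyanate or thiocyanate to an isocyanate or isothiocyanate.

The single change between the two: the isopropoxy member has an isopropoxy group on C5, bound through its oxygen, where the cyclopentyl member has a cyclopentyl ring, bound through one ring carbon. On the left of each reaction stands an open chain: C5 is double-bonded to C4, C4 carries the methylene carbon C7, C7 carries O8, and O8 carries the cyano group, with C2 triple-bonded to N1. On the right stands the isocyanate: N1 is bonded to C5, the atoms N1, C2 and O8 form a run of two double bonds ending at O8, and C4 and C7 make a terminal vinyl group on C5. The same bonds change in both members. N1-C5 forms as a new bond, and O8-C7 breaks. C7-C4 rises to a double bond, C4-C5 drops to a single bond, C2-O8 rises to a double bond, and N1-C2 drops from triple to double. The changed group stands directly on C5 on both sides, an atom whose bonds change: on the left on the alkene carbon, on the right on the carbon that carries N1 and C4.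

The four numbers rest on the structures optimised at B3LYP-D3(BJ)/def2-SVP, on which the harmonic frequencies are computed at the same level; what is compared throughout is the reaction energy at B3LYP-D3(BJ)/def2-SVP in the gas phase; which member has the lower, that is the more negative, reaction energy is said only for differences above 1.0 kcal/mol; either member's reaction energy is a difference between the reactant and the product, each at its lowest located minimum: right-hand side less left-hand side; the zero-point-corrected energy of a molecule is its electronic energy together with what its harmonic vibrations hold at absolute zero.

The isopropoxy member's reaction energy in electronic energy amounts to -25.0 kcal/mol, the cyclopentyl member's to -30.2 kcal/mol; the two differ by 5.2 kcal/mol, with the cyclopentyl member the lower.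

In the zero-point-corrected energy the reaction energy of the isopropoxy member is -25.2 kcal/mol and that of the cyclopentyl member -30.1 kcal/mol: the cyclopentyl member is lower in reaction energy by 4.9 kcal/mol.

On paper, the cyclopentyl member's reaction forwards and the isopropoxy member's backwards add up to an exchange, whose energy is the cyclopentyl member's reaction energy less the isopropoxy member's.

As the kind of energy changes, the isopropoxy member's reaction energy shifts by -0.2 kcal/mol, the cyclopentyl member's by +0.1 kcal/mol; the difference between the two changes by 0.3 kcal/mol, from -5.2 kcal/mol to -4.9 kcal/mol.

In this class, where 205 pairs of 147 reactions are counted, 0.2 kcal/mol is the median size of a difference's change, 0.4 kcal/mol that of a reaction energy's shift; in eight pairs out of ten the change is 0.4 kcal/mol or less; 151 pairs can be ranked in electronic energy, and in the zero-point-corrected energy the ranking is unchanged in 148, reversed in none and lost, as too close, in 3; that count includes this pair.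

Given a further pair from this class, carry the difference in electronic energy over unchanged; eight times out of ten the difference in the zero-point-corrected energy lies within 0.4 kcal/mol of that; of the 151 ranked pairs the ranking survives in 148; one reaction energy alone shifts by 0.4 kcal/mol in the median, at least double the 0.2 kcal/mol of a difference; whether the harmonic treatment is right in itself, these counts do not say.

The rule, applied to this pair, misses by 0.3 kcal/mol, within the 0.4 kcal/mol allowed; the cyclopentyl member stays the lower member, in electronic energy and in the zero-point-corrected energy.

How often such an estimate holds was counted on some computed cases of the class; for further cases it may hold less often.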